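The forecaster could see the two drawn structures, the list of bonds that change, the level and the medium. It could see no energy, no length and no bond order from the calculation. The step is `[CH:9]#[N+:7][CH2-:1].O=[N+]([O-])/[CH:4]=[CH:6]/C(F)(F)F>>O=[N+]([O-])[C@H:4]1[CH2:1][N:7]=[CH:9][C@@H:6]1C(F)(F)F`, and partner A is `[CH:9]#[N+:7][CH2-:1]`, which bears C1, N7 and C9, and partner B is `O=[N+]([O-])/[CH:4]=[CH:6]/C(F)(F)F`, which bears C4 and C6. As drawn, partner A is a chain of three heavy atoms, with a formal negative charge on the methylene end C1 and a formal positive charge on N7. Partner B is an alkene that bears a nitro group on C4 and a trifluoromethyl group on C6. In the product C1 is joined to C4 and C9 is joined to C6, so a five-membered ring closes: C9-C6 forms, C1-C4 forms, C6-C4 drops to a single bond, and N7-C9 drops from a triple to a double bond.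

The forecaster reasoned that partner A is very rich in electrons and that partner B is depleted by its two groups. It reasoned that the filled orbital of partner A should interact mainly with the empty orbital of partner B, so that the barrier should be low. What remained of the barrier was expected to be the cost of aligning and distorting the two molecules. On the geometry, the forecaster argued that C1 should be the strongest nucleophilic centre (probably a mistake, since in a simple nitrile ylide that is usually the nitrile carbon, here C9) and should reach C4 ahead of the other contact. It thought that the trifluoromethyl group would keep C9 away from C6, so that C9-C6 should be the longer of the two contacts at the saddle point. With a low barrier and a strongly exergonic ring closure, the forecaster concluded that the transition state would be early, with both partners only slightly deformed.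

The optimised saddle point is characterised by a single imaginary frequency of 122i cm-1, and in that motion C9-C6 makes up 70% of the stretching of the two forming bonds in the imaginary mode. The contact at the trifluoromethyl-bearing carbon comes up for inspection here: the geometry has C9-C6 at 2.44 Å at the transition state. On this length, the forecast of 2.55 Å for C9-C6 was 0.11 Å too long, which counts as a hit. The contact at the nitro-bearing carbon is the other one to inspect, and the same structure has C1-C4 at 2.79 Å. The forecast of 2.20 Å for C1-C4 was 0.59 Å too short. Set side by side, C9-C6 at the transition state, 2.44 Å, is shorter than C1-C4, 2.79 Å. The forecaster's guess that C1-C4 would lead, with C9-C6 the longer contact, does not hold. In the ring that results, the calculation finds C9-C6 at 1.52 Å at the product end of the path and C1-C4 at 1.56 Å.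

How far the bonding has come needs a definition: bond orders are Wiberg bond orders in the IAO basis and charges are IAO charges, at B3LYP-D3(BJ)/def2-SVP. By that definition, the bond order of C9-C6 at the transition state, 0.19, is larger than that of C1-C4, 0.11. The bond within partner B retains a C6-C4 bond order of 1.66 at the transition state, and partner A shows an N7-C1 bond order of 1.56. Relative to the whole change along the path, the two forming bonds have made 7% of their change in bond order on average. As to the position of the saddle point on the path, the blind forecast that the transition state would be early holds: the transition state is early.

The orbitals of the separate partners can be examined next. Of the two possible pairings, the gap from the HOMO of partner B to the LUMO of partner A at B3LYP-D3(BJ)/def2-SVP, 8.2 eV, is larger than the gap from the HOMO of partner A to the LUMO of partner B at B3LYP-D3(BJ)/def2-SVP, 2.5 eV. In terms of electron flow, partner A has given up 0.21 e of charge at the transition state.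

For the energies a convention is needed: the level is ωB97M-V/def2-TZVP//B3LYP-D3(BJ)/def2-SVP in the gas phase and the energies are given in free energy (harmonic, 1 atm), unless something else is named; a barrier is counted from the complex of the two partners. The cost of deformation can be split between the molecules, and the electronic distortion energy of partner A at B3LYP-D3(BJ)/def2-SVP in the gas phase, 3.6 kcal/mol, and that of partner B, 3.4 kcal/mol, are about the same. Against this cost stands an electronic interaction energy of -15.7 kcal/mol between the two distorted partners at the transition state at B3LYP-D3(BJ)/def2-SVP in the gas phase. Counted from the free molecules, the saddle point corresponds to a barrier of -8.8 kcal/mol in electronic energy above the separated molecules at B3LYP-D3(BJ)/def2-SVP in the gas phase. The surroundings of the same structures can also be changed: going from the gas phase to the SMD (solvation model based on density) continuum model of acetonitrile at B3LYP-D3(BJ)/def2-SVP, in electronic energy, moves the barrier, counted from the separated molecules, by 0.0 kcal/mol, which counts as about the same. The ring closure itself comes with a -70.4 kcal/mol reaction energy in free energy (harmonic, 1 atm) between the minima at the two ends of the path at ωB97M-V/def2-TZVP//B3LYP-D3(BJ)/def2-SVP in the gas phase. What remains is the climb from the complex, which the computed profile gives as a barrier of 1.7 kcal/mol in free energy (harmonic, 1 atm) above the complex of the two partners at ωB97M-V/def2-TZVP//B3LYP-D3(BJ)/def2-SVP in the gas phase. Regarding this quantity, the blind forecast of 10.0 kcal/mol for the barrier in free energy (harmonic, 1 atm) above the complex of the two partners at ωB97M-V/def2-TZVP//B3LYP-D3(BJ)/def2-SVP in the gas phase was 8.3 kcal/mol too high.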